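Which groups sit on or next to the reacting atoms? The step is drawn as `[CH2:3]=[N+:9]=[N-:5].Fc1cc(F)cc([C:1]#[N:8])c1>>Fc1cc(F)cc([C:1]2=[N:8][N:5]=[N:9][CH2:3]2)c1`. As drawn, from left to right, this step is a 1,3-dipolar cycloaddition of a diazo compound to a nitrile.

What does the diazo partner bring? In `[CH2:3]=[N+:9]=[N-:5]`, C3 is a methylene carbon, bearing two hydrogens and bonded otherwise only to N9. N9 stands in the middle of the chain C3-N9-N5 and carries a formal positive charge. The end atom N5 carries a formal negative charge and bears no substituent.

What does the nitrile bring? In `[N:8]#[C:1]c1cc(F)cc(F)c1`, C1 is the carbon of the cyano group and is bonded to a benzene ring. N8 is the nitrogen of that group and bears nothing else. Two fluorine atoms sit on the ring, each meta to the ring carbon that holds C1. Neither reacting atom bears a fluorine directly.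

Which atoms join? C3 bonds to C1 and N5 bonds to N8, so C3-C1 and N5-N8 are the two new bonds. No bond breaks in this step. At the saddle point the reacting atoms form a ring of five atoms.

What becomes of the bonds already present? C3-N9, a double bond in the diazo compound, drops to a single bond. C1-N8, a triple bond in the nitrile, is drawn as a double bond in the product. N9-N5 is drawn as a double bond on both sides.

What is new in the product `Fc1cc(F)cc([C:1]2=[N:8][N:5]=[N:9][CH2:3]2)c1`? It holds a five-membered ring of C1, N8, N5, N9 and C3, and it carries no formal charges. C1 now bears the difluorophenyl group as its ring substituent, and C3 is a ring methylene carbon.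

Gas phase, electronic energies, barriers from the separated molecules; the geometries come from B3LYP-D3(BJ)/def2-SVP. This step's barrier reads 21.8 kcal/mol at M06-2X/def2-TZVP and 20.3 kcal/mol at ωB97M-V/def2-TZVP, a move by -1.5 kcal/mol. Eight of ten of the 47 steps of its class computed alike show a move between -2.9 kcal/mol and -1.0 kcal/mol, with a median of -1.8 kcal/mol: this step lies inside that span. What to allow for on a next step of this class computed alike: 1.1 kcal/mol around the barrier at M06-2X/def2-TZVP with the class's median added, as in eight of ten or more of these steps. For this step too the sum came within the allowance: 20.0 kcal/mol, 0.3 kcal/mol from its barrier at ωB97M-V/def2-TZVP; with nothing added the two barriers lie 1.5 kcal/mol apart; this step is one of the 47 steps counted.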